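`O=[C:9]=[C:1](F)F.CC(=O)C(C)(C)[C:7]#[CH:4]`

Let me start you off with the bonds that have to be made: C1-C7 and C9-C4. You have two to make, and none has to be broken outright. Read the step with those labels in front of you: `O=[C:9]=[C:1](F)F.CC(=O)C(C)(C)[C:7]#[CH:4]>>CC(=O)C(C)(C)[C:7]1=[CH:4][C:9](=O)[C:1]1(F)F`. The step drawn here, read from left to right, is a [2+2] cycloaddition of a ketene with an alkyne to a cyclobutenone. Throughout, by bond order is meant the Wiberg bond order in the IAO basis.

Now go through the structures with me. On the left you have `O=[C:9]=[C:1](F)F`, where C9 carries the oxygen, C1 carries both fluorines, and a double bond joins the two. Next to it stands `CC(=O)C(C)(C)[C:7]#[CH:4]`, where C4 is the terminal carbon with its hydrogen and a triple bond ties it to C7. C7 also holds a carbon with two methyl groups and an acetyl group. That side chain has no bond on our list, and you will find it unchanged on the right.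

The molecule on the right, `CC(=O)C(C)(C)[C:7]1=[CH:4][C:9](=O)[C:1]1(F)F`, contains a four-membered ring. Each partner gives two neighbouring carbons to that ring: C1 and C9 from one, C4 and C7 from the other. You can see that C1-C9 drops to a single bond, and that C4-C7 is drawn as a double bond there. C1 ends up bound to C7, C9 and both fluorines, while C9 ends up bound to C1, C4 and its oxygen. C4 keeps its hydrogen.

Now for the path itself. For everything that comes now, energies are given in electronic energy at B3LYP-D3(BJ)/def2-SVP in the gas phase and a barrier is counted from the complex of the two partners, unless something else is named. Look at C1-C7 and C9-C4: 1% of the way along the stretch of the path in which the bonds change, the electronic energy at B3LYP-D3(BJ)/def2-SVP in the gas phase lies 3.8 kcal/mol above the complex of the two partners; C1-C7 measures 3.03 Å (bond order 0.01), C9-C4 measures 2.43 Å (0.10).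

Where does the transition state lie? 16% of the stretch of the path in which the bonds change lies before the transition state. And how high is it? The calculation gives a barrier of 5.9 kcal/mol at B3LYP-D3(BJ)/def2-SVP in the gas phase, in electronic energy, above the complex of the two partners. Beside it stands a barrier of 9.5 kcal/mol at ωB97M-V/def2-TZVP//B3LYP-D3(BJ)/def2-SVP in the gas phase, in electronic energy, above the complex of the two partners.

How far have the forming bonds come at that transition state? The two forming bonds have made 19% of their change in bond order at the transition state, on average: by that measure (under 40% early, over 60% late) it is early; where it lies on the way, in per cent of the stretch, is another measure. Which of C9-C4 and C1-C7 has come further there? C9-C4 is further along than C1-C7 at the transition state.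

Do the two bonds change together along the path, or one after the other? Along the path C9-C4 changes before C1-C7. And where on the stretch does each bond reach the midpoint of its change? C9-C4 has made half of its change by 22% of the stretch of the path in which the bonds change, and C1-C7 has made half of its change by 65% of that stretch. The path runs in two stages through a single transition state, with no minimum between them.

Now come back to C1-C7 and C9-C4: 100% of the way along the stretch of the path in which the bonds change, the electronic energy at B3LYP-D3(BJ)/def2-SVP in the gas phase lies 40.5 kcal/mol below the complex of the two partners; C1-C7 measures 1.68 Å (bond order 0.87), C9-C4 measures 1.48 Å (1.02). The path goes on beyond the point at 100% of that stretch: the energy there is still 28.5 kcal/mol above the minimum at the product end of the path. The step has a -69.0 kcal/mol reaction energy at B3LYP-D3(BJ)/def2-SVP in the gas phase, in electronic energy, between the minima at the two ends of the path.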